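Neighbours first. Compound P, `COc1c[c:3]([c:5](cc1OC)[NH:6][C:2]([C:7]1[C@@H](CC(NC=1)=O)c1cccc(F)c1)=[O:4])Br`, carries a benzene ring on N6. C5 of that ring is bonded to C3, which holds bromine, and two methoxy groups sit elsewhere on the ring. On the carbonyl side, C2 leads through C7 into a six-membered lactam ring, where C7 is doubly bonded to a ring carbon and its other ring neighbour holds a fluorophenyl group. Compound Q, `c1(C(F)(F)F)[c:11]([NH:10][C:13]([C@@H:12]2NCCc3ccccc32)=[O:8])cccc1`, carries a benzene ring on N10, with a trifluoromethyl group on the ring carbon next to C11. On its carbonyl side, C13 leads to C12, a ring carbon holding a hydrogen and bonded to a ring nitrogen, in a six-membered ring fused to a benzene ring.

In each the step is a turn about the bond from carbon to nitrogen of an N-aryl amide. Alike at the axis: a carbonyl carbon, a nitrogen holding a hydrogen and an aryl ring, and a group on the aryl carbon beside the one bonded to that nitrogen. The coordinates and energies are those of a neural network potential, OrbMol v2. Different at the axis: bromine against trifluoromethyl on the aryl side, and a doubly bonded ring carbon against a saturated ring carbon on the carbonyl side.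

Take compound P first. Before the turn C5 of compound P stands on the side of O4, and after the turn H6 does. At the saddle point the torsion angle O4-C2-N6-H6 of compound P comes to 67°; it is about 170° before the turn and about 10° after the turn. The torsion angle O4-C2-N6-C5 of compound P goes from about -5° before the turn to -61° at the saddle point and to about -150° after the turn. At the transition state both groups on N6 of compound P lean toward O4, one on each face of the carbonyl plane. C2-N6 of compound P reads 1.45 Å in the transition state, against 1.37 Å before the turn and 1.38 Å after the turn. At the saddle point the total of the bond angles around N6 of compound P comes to about 340°; it is 360° before the turn and 356° after the turn. A turn about C5-N6 of compound P comes with the motion: the tilt about C5-N6, counted from flat, of compound P is about 0° before the turn, about 30° in the transition state and about 45° after the turn. The group joined through C2-C7 of compound P turns as well: C2-C7 of compound P goes from 1.49 Å before the turn to 1.46 Å at the transition state and to 1.48 Å after the turn.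

Energies are gas-phase electronic energy, counted from the starting minimum. The path passes through a saddle point 11.8 kcal/mol above the start for compound P. A single starting conformer stands behind each barrier. That top carries a return barrier of compound P of 7.3 kcal/mol, and the end of compound P lies 4.5 kcal/mol above the start. The potential approximates ωB97M-V in def2-TZVPD.

Now the other drawing. The side of O8 of compound Q is held by C11 before the turn and by H10 after the turn. C13-N10 of compound Q reads 1.44 Å in the transition state, against 1.36 Å before the turn and 1.37 Å after the turn. N10-C11 of compound Q turns as well on the way, and a turn about C13-C12 of compound Q comes with the motion. This turn has a 17.6 kcal/mol barrier for compound Q, and the step of compound Q ends 8.9 kcal/mol above its start. One way over the top was located in each molecule, and others may exist.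

Now set the two side by side. Compound Q has the higher barrier, 5.8 kcal/mol above that of compound P. Compound P has the lactam ring and the methoxy groups, while compound Q has the fused benzene ring, and each has its own group beside the nitrogen-bearing aryl carbon. These are different molecules, so a gap in barrier need not come from the axis alone.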